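What does the transition state of the step below look like, and how high is its barrier? The forecaster could see the structures, the bonds that change, the level and the medium, and it could see no number of the calculation. The reaction as drawn is `C[Si](C)(C)O[C@H:7]1[CH2:4][C:1](=O)[CH2:9]1>>C[Si](C)(C)O[CH:7]=[CH2:9].O=[C:1]=[CH2:4]`. As drawn, from left to right, this step is a [2+2] cycloreversion of a cyclobutanone to a ketene and an alkene.

The ring of the reactant holds four carbon atoms: C1, C4, C7 and C9. C1 carries the carbonyl oxygen and C7 carries the trimethylsilyloxy group, while C4 and C9 are methylene carbons, each joined to both C1 and C7. Two opposite ring bonds break, C4-C7 and C9-C1. C4-C1 rises to a double bond in the ketene, and C7-C9 rises to a double bond in the alkene.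

The forecaster reasoned that stretching C4-C7 would place electron deficiency on C7 and that the oxygen lone pair would stabilize it. It expected negative or radical character on C4 to spread onto the carbonyl oxygen. That polarization should leave C4-C7 strongly stretched at the saddle point. The forecaster judged that C9-C1 would join the carbonyl carbon to an unsubstituted methylene. It expected that bond to be pulled on mainly by the developing double bonds, and it expected only a slight stretch there. The oxygen on C7 should lower the cost of the step. The forecaster reasoned that two single bonds would still have to give way against one new double bond in the alkene and one in the ketene, and that this balance would fix the barrier. The forecaster concluded that one bond largely broken, the other largely intact and both products partly formed would make a central transition state.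

Now the calculation. It connects the two sides through a saddle point with a single imaginary frequency of 240i cm-1. Of the stretching of the two breaking bonds in the imaginary mode, C4-C7 makes up 63%. The path starts with a C4-C7 distance of 1.56 Å at the reactant end of the path and a C9-C1 distance of 1.53 Å. The saddle point shows a C4-C7 distance of 2.63 Å at the transition state. The forecast of 2.25 Å for C4-C7 is 0.38 Å shorter than the calculated value. The other breaking bond comes out with a C9-C1 distance of 1.68 Å. The forecast of 1.85 Å for C9-C1 is 0.17 Å longer than the calculated value.

Next comes the height of the climb. Barriers are counted from the reactant at its lowest located minimum; unless something else is named they are given in electronic energy, in the gas phase, at ωB97M-V/def2-TZVP//B3LYP-D3(BJ)/def2-SVP. The step as drawn comes with a reaction energy of 24.8 kcal/mol in electronic energy between the separate, relaxed molecules of the two sides at ωB97M-V/def2-TZVP//B3LYP-D3(BJ)/def2-SVP in the gas phase. The calculation gives a barrier in electronic energy above the reactant at its lowest located minimum at ωB97M-V/def2-TZVP//B3LYP-D3(BJ)/def2-SVP in the gas phase that comes to 44.9 kcal/mol. The blind forecast of 46.0 kcal/mol for the barrier in electronic energy above the reactant at its lowest located minimum at ωB97M-V/def2-TZVP//B3LYP-D3(BJ)/def2-SVP in the gas phase lies 1.1 kcal/mol over the calculated value and counts as a hit.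

How far has each bond come at the saddle point? By bond order is meant the Wiberg bond order in the IAO basis, by charge the IAO charge, at B3LYP-D3(BJ)/def2-SVP. The two breaking bonds show a bond order of 0.25 for C4-C7 at the transition state and a bond order of 0.71 for C9-C1. The bonds of the ketene and the alkene carry a bond order of 1.42 for C4-C1 and a bond order of 1.19 for C7-C9. C4-C7 has made 75% of its change in bond order, and C9-C1 has made 26% of its change in bond order. The two breaking bonds have made 50% of their change in bond order on average, with a synchronicity of 0.52 at the transition state. The blind forecast that the transition state would be central holds: the saddle point is central.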